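`O=[C:2]1[O:3][C@@H:4]2[CH:10]=[CH:7][C@@:1]1(F)[CH:11]=[CH:9]2>>O=[C:2]=[O:3].F[c:1]1[cH:7][cH:10][cH:4][cH:9][cH:11]1`

`CC(C)(C)[C:9]1=[CH:11][C@:1]2(F)[C:2](=O)[O:3][C@H:4]1[CH:10]=[CH:7]2>>O=[C:2]=[O:3].CC(C)(C)[c:9]1[cH:4][cH:10][cH:7][c:1](F)[cH:11]1`

Each of the two reactions drawn here, read from left to right, is a retro-Diels-Alder loss of carbon dioxide from the bicyclic adduct of a 2-pyrone and an alkyne.

What stays the same in both reactions is the bicyclic core and the way it comes apart. The bridgehead carbons C1 and C4 are linked by three bridges: the lactone unit of C2 and O3, with a carbonyl oxygen on C2, and the two alkene bridges, one of C7 and C10 and one of C11 and C9. C1 carries the fluorine atom in both molecules, and C4 carries a hydrogen atom. In the hydrogen member and the tert-butyl member alike, C1-C2 breaks and C4-O3 breaks, and no new bond forms between atoms that were apart. The one change lies on C9: the hydrogen member has a hydrogen atom there, the tert-butyl member a tert-butyl group. C9 belongs to neither breaking bond. It is bonded directly to C4, which loses its bond to O3, and it stands two bonds from C1, with C11 between them. Each reaction gives carbon dioxide, built from C2, O3 and the carbonyl oxygen, and a benzene ring of C1, C7, C10, C4, C9 and C11. The hydrogen member gives fluorobenzene; the tert-butyl member gives a fluorobenzene with the tert-butyl group on C9, and C11 stands between the two substituted ring carbons.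

All barriers here are electronic energies from one level, B3LYP-D3(BJ)/def2-SVP; each structure is the one optimised in the gas phase, with the solvent model added by a single-point calculation; a gap is called only where it is larger than 1.0 kcal/mol; the two barriers have the same kind of zero: the reactant at its lowest located minimum.

In the gas phase, the hydrogen member has a barrier of 13.1 kcal/mol and the tert-butyl member one of 14.2 kcal/mol, a gap of 1.1 kcal/mol with the hydrogen member as the lower.

For the hydrogen member the barrier in a conductor-like polarizable continuum model of toluene is 12.6 kcal/mol, for the tert-butyl member it is 13.6 kcal/mol: the two lie 1.0 kcal/mol apart, too close to call.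

Set against the gas phase, the conductor-like model of toluene moves the hydrogen member's barrier by -0.5 kcal/mol and the tert-butyl member's by -0.6 kcal/mol; the gap between the two, counted as the tert-butyl member's barrier less the hydrogen member's, changes from +1.1 kcal/mol to +1.0 kcal/mol, by 0.1 kcal/mol.

With 329 pairs of 247 reactions of this class counted, a gap moves by 0.2 kcal/mol in the median where a barrier moves by 0.5 kcal/mol (sizes alone), and by 0.4 kcal/mol or less in eight pairs of ten; where the gap is called in the gas phase, in 129 pairs, the order holds in the conductor-like model of toluene in 115, turns in none and is too close to call in 14; this pair is among those counted.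

If a further pair of this class is in question, the gap in the conductor-like model of toluene is estimated as the gap in the gas phase, plus or minus 0.4 kcal/mol in eight cases of ten; against a gap's 0.2 kcal/mol, a barrier's own median move is 0.5 kcal/mol: twice as much or more; how true the continuum model is lies outside these numbers.

This pair's own move of the gap, 0.1 kcal/mol, lies within the 0.4 kcal/mol that covers eight cases of ten; the hydrogen member has the lower barrier in the gas phase; in the conductor-like model of toluene the two are too close to call.

How often such an estimate holds was counted on some computed cases of the class; for further cases it may hold less often.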